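I start from the drawing: `F[C:7]F.O=C[C:8](F)=[CH2:1]>>O=C[C@@:8]1(F)[C:7](F)(F)[CH2:1]1`. C7 carries two fluorines. C8 carries one fluorine and the aldehyde group, and its double bond goes to C1. C1 is a methylene end. C7 has to end up joined to both carbons of that double bond. So C7-C1 forms, C7-C8 forms, and C1-C8 drops to a single bond. The product holds a three-membered ring. As drawn, from left to right, this step is an addition of a singlet carbene to an alkene (cyclopropanation). The transition state is s-cis: the oxygen of the non-reacting carbonyl group on C8 lies on the same side of its bond to C8 as the double bond C1-C8.

Now my questions. How high is the barrier of this step? And when I say "the barrier", which number do I mean? I fix my convention first. Unless something else is named, an energy here is an electronic energy at ωB97M-V/def2-TZVP on geometries from B3LYP-D3(BJ)/def2-SVP in the gas phase, and a barrier is counted from the separated molecules.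

I begin with the plain electronic energy. The calculation gives a barrier of 8.2 kcal/mol in electronic energy above the separated molecules at ωB97M-V/def2-TZVP//B3LYP-D3(BJ)/def2-SVP in the gas phase. Next I bring in the zero-point energy. That step brings me to a barrier of 9.5 kcal/mol in electronic energy with zero-point energy above the separated molecules at ωB97M-V/def2-TZVP//B3LYP-D3(BJ)/def2-SVP in the gas phase. Now I move on to enthalpy. Here I write down a barrier of 9.0 kcal/mol in enthalpy above the separated molecules at ωB97M-V/def2-TZVP//B3LYP-D3(BJ)/def2-SVP in the gas phase.

The free energy of activation is the free energy of the saddle point minus that of the starting molecules in their standard state. The harmonic treatment comes to a barrier of 20.3 kcal/mol in free energy (harmonic, 1 atm) above the separated molecules at ωB97M-V/def2-TZVP//B3LYP-D3(BJ)/def2-SVP in the gas phase. I check the shift on its own. Going from electronic energy to free energy (harmonic, 1 atm) at B3LYP-D3(BJ)/def2-SVP in the gas phase raises the barrier, counted from the separated molecules, by 12.1 kcal/mol.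

Then I change the treatment of the low modes. I land on a barrier of 20.9 kcal/mol in free energy (low modes after Grimme, 1 atm) above the separated molecules at ωB97M-V/def2-TZVP//B3LYP-D3(BJ)/def2-SVP in the gas phase.

The standard state is my remaining switch. For the harmonic treatment I now have a barrier of 18.4 kcal/mol in free energy (harmonic, 1 M) above the separated molecules at ωB97M-V/def2-TZVP//B3LYP-D3(BJ)/def2-SVP in the gas phase. For the low modes I have a barrier of 19.0 kcal/mol in free energy (low modes after Grimme, 1 M) above the separated molecules at ωB97M-V/def2-TZVP//B3LYP-D3(BJ)/def2-SVP in the gas phase.

Where does the step lead? I note a reaction energy in electronic energy between the minima at the two ends of the path at ωB97M-V/def2-TZVP//B3LYP-D3(BJ)/def2-SVP in the gas phase that comes to -40.1 kcal/mol. I also have a reaction energy in electronic energy between the minima at the two ends of the path at B3LYP-D3(BJ)/def2-SVP in the gas phase that comes to -42.5 kcal/mol.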